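The trifluoromethoxy member: `CC[N+:2](=[CH2:4])[O-:8].FC(F)(F)OC[C:1]#[CH:3]>>CC[N:2]1[CH2:4][CH:3]=[C:1](COC(F)(F)F)[O:8]1`. The methoxymethyl member: `CC[N+:2](=[CH2:4])[O-:8].COCC[C:1]#[CH:3]>>CC[N:2]1[CH2:4][CH:3]=[C:1](CCOC)[O:8]1`. One class holds both reactions shown: taken from left to right as drawn, either one is a 1,3-dipolar cycloaddition of a nitrone to an alkyne.

One swap separates the two: the trifluoromethoxy member carries a trifluoromethoxy group where the methoxymethyl member carries a methoxymethyl group. The left-hand side of each holds two molecules. One is the same nitrone in both, with N2 double-bonded to the methylene carbon C4 and bearing O8 and an ethyl group. N2 has a formal positive charge and O8 a formal negative one. The other is a terminal alkyne: C3 bears the hydrogen and C1 bears the side chain. The right-hand side of each holds one neutral molecule, with a five-membered ring running N2, C4, C3, C1, O8 and back to N2. Two bonds are new there: C4-C3 and O8-C1. C4-N2 drops to a single bond, and C3-C1 drops to a double bond. No link between two atoms is gone from the drawing. The changed group stands at the same place on both sides: it is attached to a methylene carbon, and that methylene is bonded to C1. So it sits further off, with one carbon between it and C1, an atom whose bonds change.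

The level B3LYP-D3(BJ)/def2-SVP and electronic energy are common to the four reaction energies; both reaction energies are defined alike: the difference between the separate, relaxed molecules of the two sides, with the left-hand side subtracted; the structures of reactants and products were optimised once, in the gas phase, and both media use them; a difference of 1.0 kcal/mol or less is too close to call; above that, the lower reaction energy is the more negative or less positive one. The reaction energies in the gas phase are -52.7 kcal/mol (the trifluoromethoxy member) and -50.8 kcal/mol (the methoxymethyl member); the difference comes to 1.9 kcal/mol, and the lower value belongs to the trifluoromethoxy member. The trifluoromethoxy member has a reaction energy of -49.8 kcal/mol in a conductor-like polarizable continuum model of toluene, the methoxymethyl member one of -48.5 kcal/mol; the two differ by 1.3 kcal/mol, with the trifluoromethoxy member the lower. The difference, the methoxymethyl member's reaction energy less the trifluoromethoxy member's, is itself a reaction energy: that of a formal exchange, the methoxymethyl member's reaction run forwards and the trifluoromethoxy member's run backwards. From the gas phase to the conductor-like model of toluene, +2.9 kcal/mol is the shift of the trifluoromethoxy member's reaction energy and +2.3 kcal/mol that of the methoxymethyl member's; with its sign, the difference is +1.9 kcal/mol before and +1.3 kcal/mol after the change, 0.6 kcal/mol apart. From 307 reactions of this class 301 pairs were formed and counted: by size, reaction energies shift by 2.9 kcal/mol in the median and differences change by 0.2 kcal/mol; eight in ten differences change by no more than 0.5 kcal/mol; a lower member is named in the gas phase in 193 pairs; in the conductor-like model of toluene that member stays lower in 183, gives way in none, and the call is too close in 10; that count includes this pair. For a pair of the class that was not counted, estimate the difference in the conductor-like model of toluene by the one in the gas phase; eight times out of ten the two lie within 0.5 kcal/mol; of the 193 ranked pairs the ranking survives in 183; one reaction energy alone shifts by 2.9 kcal/mol in the median, at least double the 0.2 kcal/mol of a difference; the 0.5 kcal/mol reflects how the differences scatter, not how accurate the continuum model is. In this pair the difference changes by 0.6 kcal/mol, outside the rule's 0.5 kcal/mol; the ranking is the same both times: the trifluoromethoxy member lies lower in the gas phase and in the conductor-like model of toluene.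

How often such an estimate holds was counted on some computed cases of the class; for further cases it may hold less often.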